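In `[CH2:2]=[CH:7]C` the carbon-carbon double bond C7-C2 carries a methyl group on C7, while C2 is a bare methylene end. In `N=[C:8]=[N:4][NH:9]N` the central carbon C8 has two double bonds, one to a nitrogen bearing a single hydrogen and one to N4. N4 is joined by a single bond to N9, and N9 holds the hydrogen H9 and an amino group. The transferable hydrogen thus sits two atoms away from C8, along the chain through N4.

Reading across to the product `[H]/N=[C:8](/[N:4]=[N:9]/N)[CH:7](C)[CH3:2]`, two bonds form, C7-C8 and C2-H9, and one breaks, N9-H9. C8-N4 drops to a single bond, N4-N9 rises to a double bond, and C7-C2 drops to a single bond. H9 passes from N9 to C2 in the same step in which C7 attaches to C8, so C2 becomes a methyl group and C7 carries two methyl groups in the product. At the saddle point the reacting atoms form a ring of six atoms: C7, C2, H9, N9, N4 and C8.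

The saddle point and the minima on both sides were optimised at B3LYP-D3(BJ)/def2-SVP. The other levels, B3LYP/def2-SVP, M06-2X/def2-TZVP and ωB97M-V/def2-TZVP, are single points on those geometries. How high does this saddle point stand, and how far does that number differ from level to level? What follows is electronic energy at B3LYP-D3(BJ)/def2-SVP in the gas phase wherever nothing else is named, with each barrier counted from the separated molecules.

What does the dispersion term of the geometry's own level do to the barrier? As computed, at B3LYP-D3(BJ)/def2-SVP, in electronic energy, the D3(BJ) dispersion term lowers the barrier, counted from the separated molecules, by 7.0 kcal/mol. And what does each of the two remaining single-point levels do, measured from the geometry's own level? Among the single points, set against B3LYP-D3(BJ)/def2-SVP, M06-2X/def2-TZVP//B3LYP-D3(BJ)/def2-SVP raises the barrier, counted from the separated molecules, by 10.4 kcal/mol, both in electronic energy in the gas phase. For the remaining single point, set against B3LYP-D3(BJ)/def2-SVP, ωB97M-V/def2-TZVP//B3LYP-D3(BJ)/def2-SVP raises the barrier, counted from the separated molecules, by 10.9 kcal/mol, both in electronic energy in the gas phase.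

What, then, are the barriers themselves, level by level? In the calculation, on the geometries optimised at B3LYP-D3(BJ)/def2-SVP, the saddle point's and those of the minima on both sides, the barrier in electronic energy above the separated molecules in the gas phase comes to 20.5 kcal/mol at B3LYP-D3(BJ)/def2-SVP, 27.5 kcal/mol at B3LYP/def2-SVP, 30.9 kcal/mol at M06-2X/def2-TZVP and 31.4 kcal/mol at ωB97M-V/def2-TZVP.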